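Every atom keeps its bonds on both sides of the step, and that is where your question about turning these two amides begins. Here are `c1(O)ccc(Cc2ccc3[c:2]([NH:3][C:4](=[O:1])C4CC4)n[nH]c3c2)cc1`, case A, and `[cH:10]1[c:8](cnc(OC)c1)[NH:12][C:11](=[O:7])c1[n:9]c(Cc2c(Cl)cccc2Cl)sc1`, case B. In each the step is a turn about the carbon-nitrogen bond of an N-aryl amide. At the moving part the two read alike: a carbonyl carbon, C4 in one and C11 in the other, is bonded to a nitrogen, N3 or N12, that holds one hydrogen and one aromatic ring carbon. The neighbours differ: C4 carries a cyclopropyl ring and C11 a thiazole ring, whose nitrogen N9 sits beside the ring carbon bonded to C11, while N3 sits on C2 of the pyrazole part of an indazole and N12 on C8 of a methoxypyridine ring. OrbMol v2 (a neural network potential) provided both energies and geometries. Take case A first. C2 and H3 of case A trade places: C2 is on the side of O1 at the start, H3 at the end. At the start C4-N3 of case A is 1.37 Å, at the saddle point 1.46 Å, at the end 1.37 Å. N3-C2 of case A turns as well on the way. The zero is the first minimum, in gas-phase electronic energy. On that scale the step costs a 15.1 kcal/mol barrier for case A. One starting conformer of each molecule was followed. Counted from the start, the final form of case A is 1.2 kcal/mol higher. Now turn to case B. At the start C8 of case B stands on the side of O7, and at the end H12 does. At the saddle point the torsion O7-C11-N12-H12 of case B comes to 67°; it is about 180° at the start and about 0° at the end. The torsion O7-C11-N12-C8 of case B goes from about 0° at the start to -59° at the transition state and to about -160° at the end. C11-N12 of case B reads 1.44 Å at the saddle point, against 1.36 Å at the start and 1.37 Å at the end. C11-O7 of case B is 1.22 Å at the start, 1.20 Å at the saddle point and 1.22 Å at the end. C8-N12 of case B turns as well on the way, and the tilt about C8-N12, counted from flat, of case B reads about 55° in the transition state, against about 0° at the start and about 60° at the end. At the saddle point both groups on N12 of case B lean toward O7, one on each face of the carbonyl plane. At the transition state the total of the bond angles around N12 of case B comes to about 335°; it is 360° at the start and 356° at the end. The distance H12···N9 of case B reads 3.5 Å at the transition state, against 2.2 Å at the start and 3.9 Å at the end. The energies here begin with a climb of 21.1 kcal/mol to the saddle point for case B. The step of case B ends 4.7 kcal/mol above its start. The potential was trained to match ωB97M-V in def2-TZVPD. Beside those figures stands 16.4 kcal/mol for the reverse step of case B. A single transition state was computed per molecule, and more may exist. Now set the two climbs side by side. Case B has the higher barrier, 6.0 kcal/mol above that of case A. Read that gap with both drawings in hand, where a hydroxybenzyl group hangs on the indazole and a dichlorobenzyl group hangs on the thiazole. The molecules differ in more than the groups next to the axis.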